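Which bonds have to be made and broken in `CC(C)[C:4]1=[CH:7][CH:8]=[CH:6][S:2][C:9]1(C)C>>CC(C)[C:4](/[CH:7]=[CH:8]\[CH:6]=[S:2])=[C:9](C)C`? S2-C9 breaks, and no two atoms that are apart on the left are joined on the right.

The step drawn here, read from left to right, is a six-electron ring opening of a 2H-thiopyran, in which the bond from sulfur to the saturated ring carbon breaks, to an open-chain thiocarbonyl compound with a cis middle double bond.

What do you have on the left? A six-membered ring runs S2, C6, C8, C7, C4, C9 and back to sulfur. It holds two carbon-carbon double bonds, C4-C7 and C8-C6, linked through the single bond C7-C8. Sulfur is bound to two ring carbons, C6 and C9.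

And on the right? You have an open chain with sulfur at one end, in the order S2, C6, C8, C7, C4, C9. What becomes of the bonds along that chain once S2-C9 is gone? S2-C6 rises to a double bond, which gives the thiocarbonyl end. C8-C6 drops to a single bond. C7-C8 rises to a double bond, the cis one. C4-C7 drops to a single bond. C9-C4 rises to a double bond.

What sits at these atoms? C9 carries two methyl groups, and C4 carries an isopropyl group. C6, C7 and C8 each carry one hydrogen. On the right C9 has three carbon partners, C4 and the two methyl carbons, and sulfur has C6 alone.

By reaction energy is meant the difference between the reactant and the product, each at its lowest located minimum; the geometries come from B3LYP-D3(BJ)/def2-SVP and stay the same at both levels; the energies are electronic, in the gas phase.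

For this step the calculation gives a reaction energy of 12.7 kcal/mol at B3LYP/def2-SVP and of 15.6 kcal/mol at B3LYP-D3(BJ)/def2-SVP; that is a shift of +2.9 kcal/mol.

Within the class, over 290 counted steps, the median shift is +2.7 kcal/mol and eight of ten fall between +1.4 kcal/mol and +4.0 kcal/mol; this step is among those counted and lies inside that span.

For a further step of this class, the class's rule gives that step's reaction energy at B3LYP-D3(BJ)/def2-SVP as the one at B3LYP/def2-SVP plus 2.7 kcal/mol; 1.3 kcal/mol is the margin (how far that span reaches from its median); what the margin covers is the shift's spread among the counted steps, not the error of either level.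

This step by the rule: 12.7 kcal/mol plus 2.7 kcal/mol comes to 15.4 kcal/mol; at B3LYP-D3(BJ)/def2-SVP the calculation gives 15.6 kcal/mol, a gap of 0.2 kcal/mol, inside the margin.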